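Faced with `C[C@@:5]1([CH:1]=O)[CH:3]=[CH:8][CH:6]=[C:9]1c1ccccc1Cl>>C[C:5]1=[CH:3][CH:8]=[CH:6][C@:9]1(c1ccccc1Cl)[CH:1]=O`, the forecaster pictured a formyl group walking around a five-membered ring. I start from the same drawing and check the atoms one at a time. The ring holds five carbons. C5 carries a methyl group and the formyl carbon C1. C3 and C9 are the two ring neighbours of C5. C9 carries the ortho-chlorophenyl group. In the reactant as drawn, C8-C3 and C9-C6 are the ring double bonds. I go around the ring once and commit to the changes. C1-C5 breaks. C1-C9 forms. C5-C3 and C6-C8 each rise to a double bond. C9-C6 and C8-C3 each drop to a single bond. In the product C9 bears both the aryl ring and the formyl carbon, and C5 keeps its methyl group.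

As drawn, from left to right, this step is a [1,5]-sigmatropic shift of an acyl group around a cyclopentadiene ring.

Now the forecast, as somebody would build it from the structures alone. The forecaster expected a bridged transition state with C1 above the ring edge between C5 and C9. It reasoned that C1 would be partially bonded to both carbons. The forecaster argued that the carbonyl pi system and the oxygen lone pairs should overlap with the developing partial bonds. It judged that a formyl group would therefore be a willing migrant. The forecaster expected a barrier under that of an alkyl shift. It reasoned that the ortho-chlorophenyl group on the receiving carbon would nudge the barrier up a little. For the geometry, the forecaster assumed that C1 would lie roughly equidistant from C5 and C9. Both partial bonds should be clearly stretched beyond a normal single bond and still short of a nonbonded contact. It expected C1-C9 to be a little longer than C1-C5. The forecaster concluded that the transition state would be central, and that the two partial bonds would be close to balanced.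

I take the questions one at a time now. How high is the climb? Energies are given in electronic energy at B3LYP-D3(BJ)/def2-TZVP//B3LYP-D3(BJ)/def2-SVP in the gas phase, unless something else is named, and a barrier is counted from the minimum at the reactant end of the path. The calculation gives a barrier of 13.9 kcal/mol in electronic energy above the minimum at the reactant end of the path at B3LYP-D3(BJ)/def2-TZVP//B3LYP-D3(BJ)/def2-SVP in the gas phase. The blind forecast of 24.0 kcal/mol for the barrier in electronic energy above the minimum at the reactant end of the path at B3LYP-D3(BJ)/def2-TZVP//B3LYP-D3(BJ)/def2-SVP in the gas phase lies 10.1 kcal/mol over the calculated value. I note that and go on to the two ends of the step. They differ by a 3.3 kcal/mol reaction energy in electronic energy between the minima at the two ends of the path at B3LYP-D3(BJ)/def2-TZVP//B3LYP-D3(BJ)/def2-SVP in the gas phase. The path runs in one stage.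

Next, the saddle point itself. Where does C1 stand there? I begin with the bond that breaks. The optimised structures have a C1-C5 distance of 1.55 Å at the reactant end of the path and a C1-C5 distance of 1.91 Å at the transition state. The forecast of 2.15 Å for C1-C5 is 0.24 Å longer than the calculated value. Now I turn to the bond that forms. Here I find a C1-C9 distance of 1.55 Å at the product end of the path and a C1-C9 distance of 1.89 Å at the transition state. The forecast of 2.22 Å for C1-C9 is 0.33 Å longer than the calculated value. I set the two side by side and commit to what I see. C1-C9 at the transition state, 1.89 Å, and C1-C5, 1.91 Å, are about the same.

Distances give me the position of one atom. For the electrons I want other measures. Charges are IAO charges and bond orders are Wiberg bond orders in the IAO basis, at B3LYP-D3(BJ)/def2-SVP. The atoms come next, each at two points of the path. The migrating carbon shows a charge of 0.27 e on C1 at the reactant end of the path and a charge of 0.27 e on C1 at the transition state. The carbon it leaves, C5, shows a charge of -0.01 e on C5 at the reactant end of the path and a charge of 0.01 e on C5 at the transition state. The carbon it reaches, C9, shows a charge of -0.01 e on C9 at the reactant end of the path and a charge of -0.02 e on C9 at the transition state.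

What about the ring bonds at the saddle point? I find C5-C3 with a bond order of 1.31 and C6-C8 with a bond order of 1.46. Beside them stand C9-C6 with a bond order of 1.26 and C8-C3 with a bond order of 1.41. Then I return to the two bonds at C1, where the calculation has C1-C5 with a bond order of 0.41 and C1-C9 with a bond order of 0.43.

How far has each of them come? C1-C5 stands at 58% of its change in bond order. C1-C9 stands at 46% of its change in bond order. I take the mean of the pair as my last step. On average the two forming and breaking bonds stand at 52% of their change in bond order. The blind forecast that the transition state would be central holds: the saddle point is central.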